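Look at what is drawn on the reacting atoms in `Cl[C:8]([CH:10]=[C:3]=[O:1])=[O:6].CC(=O)OC[CH:9]=[O:5]>>CC(=O)OC[C@@H:9]1[O:6][C:8](Cl)=[CH:10][C:3](=[O:1])[O:5]1`. C8 carries the chlorine and the oxygen O6, and it is joined to C10, a carbon with one hydrogen. C10 is joined in turn to C3, the central carbon of the ketene group, which holds O1 by a double bond. On the other partner, C9 is an aldehyde carbon with O5 on it, and next to C9 sits a methylene group that bears an acetate ester.

What has to change? Two bonds form: O6-C9 and C3-O5. The drawn product holds a ring of six atoms. In the drawing, C8-C10 rises to a double bond, while O6-C8, C10-C3 and C9-O5 each drop to a single bond. The step drawn here, read from left to right, is a [4+2] cycloaddition of an alpha-oxoketene with a carbonyl compound to a 1,3-dioxin-4-one.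

What should one expect from these structures? The forecaster reasoned that C3 would be a strongly electrophilic site and that O5 would be a decent nucleophile. It expected O5 to attack C3 at the outset, pushing charge toward O6. The forecaster assumed that O6 would then swing onto C9, closing O6-C9 only once C3-O5 was largely built. It pictured a single transition state on a path in two stages, with a flat stretch where the second bond would finish past the saddle. The forecaster judged that the transition state would be central overall, since the leading bond would be well on while the trailing one would hardly have started. The forecaster reasoned that the acid chloride group would compensate for the acetoxymethyl group on C9, and it guessed a figure for the barrier.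

Now follow the path. Barriers are counted from the complex of the two partners; unless something else is named they are given in electronic energy, in the gas phase, at B3LYP-D3(BJ)/def2-SVP. The bond orders are of Wiberg's kind, in the IAO basis and the charges are IAO charges. Keep your eye on O6-C9 and C3-O5 as you go. 3% into the stretch of the path in which the bonds change, the electronic energy at B3LYP-D3(BJ)/def2-SVP in the gas phase stands at 3.7 kcal/mol above the complex of the two partners; O6-C9 is 2.49 Å long (bond order 0.04), C3-O5 is 2.34 Å long (0.09).

Where does the transition state lie? The transition state comes at 53% of the stretch of the path in which the bonds change. The blind forecast that the transition state would be central does not hold: the two forming bonds have made 33% of their change in bond order at the transition state, on average: by that measure (under 40% early, over 60% late) it is early; where it lies on the way, in per cent of the stretch, is another measure.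

How high is the saddle? The calculation gives a barrier of 12.0 kcal/mol in electronic energy above the complex of the two partners at ωB97M-V/def2-TZVP//B3LYP-D3(BJ)/def2-SVP in the gas phase. The path's own profile has a barrier of 8.0 kcal/mol in electronic energy above the complex of the two partners at B3LYP-D3(BJ)/def2-SVP in the gas phase. The blind forecast of 13.0 kcal/mol for the barrier in electronic energy above the complex of the two partners at B3LYP-D3(BJ)/def2-SVP in the gas phase lies 5.0 kcal/mol over the calculated value.

Do C3-O5 and O6-C9 change together or one after the other? The blind forecast that C3-O5 would change before O6-C9 along the path has the numbers leaning its way: the bond orders near the start and the end of the stretch put C3-O5 ahead, though it does not lead by enough on every measure for a firm call. And what of the shape of the path? The forecast that the path would run in two stages does not hold: along the path the bonds change in one stage.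

Look again at O6-C9 and C3-O5 on the other side of the saddle. 98% into the stretch of the path in which the bonds change, the electronic energy at B3LYP-D3(BJ)/def2-SVP in the gas phase stands at 8.3 kcal/mol below the complex of the two partners; O6-C9 is 1.52 Å long (bond order 0.81), C3-O5 is 1.42 Å long (0.91). The point at 98% of that stretch is not the path's end: its energy stands 3.9 kcal/mol above the minimum at the product end of the path. The step has a -12.2 kcal/mol reaction energy in electronic energy between the minima at the two ends of the path at B3LYP-D3(BJ)/def2-SVP in the gas phase.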